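Which groups sit at the reacting atoms? The step as drawn is `Clc1ccc([C:6]2=[CH:4][C@H:5]([SiH3:9])[CH:1]=[CH:8]2)cc1>>Clc1ccc([C:6]2=[CH:8][C@@H:1]([SiH3:9])[CH:5]=[CH:4]2)cc1`. The ring holds five carbons. The silyl group stands on C5, which also carries one hydrogen and is joined to C4 and C1. The chlorophenyl group stands on C6, which is bonded to C4 and C8, so neither C5 nor C1 bears it.

What must change? The Si9-C5 bond breaks and the Si9-C1 bond forms. C5-C4 rises to a double bond and C8-C6 rises to a double bond. C1-C8 drops to a single bond and C6-C4 drops to a single bond.

As drawn, from left to right, this step is a [1,5]-sigmatropic shift of a silyl group around a cyclopentadiene ring.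

What would one expect from these structures? The forecaster pictured silicon bridging C5 and C1 with little charge separation. The forecaster reasoned that the long and polarizable bonds of silicon to carbon would make it a good migrating atom. The forecaster judged the aryl group on C6 remote from both reacting atoms, so it should modify the barrier only slightly. Both isomers should have the aryl group on a doubly bonded carbon and the silyl group on a carbon flanked by two vinylic carbons. The forecaster expected the two sides to lie very close in energy, with the product very slightly below the reactant.

How high is the climb? Energies are given in electronic energy at ωB97M-V/def2-TZVP//B3LYP-D3(BJ)/def2-SVP in the gas phase, unless something else is named, and a barrier is counted from the reactant at its lowest located minimum. For this saddle point the calculation finds a barrier in electronic energy above the reactant at its lowest located minimum at ωB97M-V/def2-TZVP//B3LYP-D3(BJ)/def2-SVP in the gas phase that comes to 12.8 kcal/mol. The blind forecast of 15.0 kcal/mol for the barrier in electronic energy above the reactant at its lowest located minimum at ωB97M-V/def2-TZVP//B3LYP-D3(BJ)/def2-SVP in the gas phase came out 2.2 kcal/mol too high.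

Which kind of energy is meant? The bare electronic energy is one answer among several. With zero-point energy included, the step has a barrier in electronic energy with zero-point energy above the reactant at its lowest located minimum at ωB97M-V/def2-TZVP//B3LYP-D3(BJ)/def2-SVP in the gas phase that comes to 12.6 kcal/mol.

The enthalpy of activation is the enthalpy of the saddle point minus that of the reactant, each with its thermal motion included. On that footing the step has a barrier in enthalpy above the reactant at its lowest located minimum at ωB97M-V/def2-TZVP//B3LYP-D3(BJ)/def2-SVP in the gas phase that comes to 12.2 kcal/mol. Free energy in the harmonic treatment brings a barrier in free energy (harmonic, 1 atm) above the reactant at its lowest located minimum at ωB97M-V/def2-TZVP//B3LYP-D3(BJ)/def2-SVP in the gas phase that comes to 13.3 kcal/mol. Treating the low modes separately brings a barrier in free energy (low modes after Grimme, 1 atm) above the reactant at its lowest located minimum at ωB97M-V/def2-TZVP//B3LYP-D3(BJ)/def2-SVP in the gas phase that comes to 13.2 kcal/mol. The other standard state brings a barrier in free energy (low modes after Grimme, 1 M) above the reactant at its lowest located minimum at ωB97M-V/def2-TZVP//B3LYP-D3(BJ)/def2-SVP in the gas phase that comes to 13.2 kcal/mol.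

Where does the count start? Counting along the path itself yields a barrier in electronic energy above the minimum at the reactant end of the path at ωB97M-V/def2-TZVP//B3LYP-D3(BJ)/def2-SVP in the gas phase that comes to 12.8 kcal/mol.

Where does the step lead? The path ends with a reaction energy of 0.1 kcal/mol in electronic energy between the minima at the two ends of the path at ωB97M-V/def2-TZVP//B3LYP-D3(BJ)/def2-SVP in the gas phase. The calculation also holds a reaction energy of 0.1 kcal/mol in electronic energy between the minima at the two ends of the path at B3LYP-D3(BJ)/def2-SVP in the gas phase. The two sides show a reaction energy of 0.0 kcal/mol in electronic energy between the separate, relaxed molecules of the two sides at ωB97M-V/def2-TZVP//B3LYP-D3(BJ)/def2-SVP in the gas phase. The blind forecast of -0.3 kcal/mol for the reaction energy in electronic energy between the separate, relaxed molecules of the two sides at ωB97M-V/def2-TZVP//B3LYP-D3(BJ)/def2-SVP in the gas phase came out 0.3 kcal/mol too low, which counts as a hit.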